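Start with the drawing: `COc1ccc([C:2](=O)[O:7]/[CH:9]=[CH:6]\[CH:5]=[N:1]\C)cc1>>COc1ccc([C:2](=O)[N:1](C)/[CH:5]=[CH:6]\[CH:9]=[O:7])cc1`. In the reactant, C2 is a carbonyl carbon. It bears a benzene ring, with a methoxy group on the ring carbon opposite C2, and its single bond to O7 makes it the carbonyl carbon of an ester. O7 is bonded to C9, which carries one hydrogen and is double-bonded to C6. C6 carries one hydrogen as well and is joined to C5, the imine carbon, again with one hydrogen. The imine nitrogen N1 bears a methyl group. The C6-C9 double bond is drawn cis, with O7 and C5 on the same side. The reactant is an enol ester at one end of the chain and an imine at the other.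

The acyl group moves from oxygen to nitrogen: N1-C2 forms and O7-C2 breaks. The chain changes with it: C9-O7 rises to a double bond, C6-C9 drops to a single bond, C5-C6 rises to a double bond, and N1-C5 drops to a single bond. The product is an amide at N1, which now bears C2, the methyl group and C5, and an aldehyde at C9, whose oxygen is O7.

We have computed 36 reactions of this reaction's class ourselves and counted them into a card (the numbers of one class's reactions, counted together); as drawn, each of them is a 1,5-shift of an acyl group from oxygen to nitrogen; without exception they start from a 3-(methylimino)prop-1-enyl carboxylate, carbonate, carbamate or thiocarbonate, a 3-(methylimino)prop-1-enyl acetate with a group at position 2, a 3-iminoprop-1-enyl acetate with a carbon group other than methyl on nitrogen, or a 3-(methylimino)prop-1-enyl carboxylate with methyl at position 1 (the carbon that bears oxygen) and a carbon group at position 3 (the imine carbon). Measured from the minimum at the reactant end of the path, every barrier here is an electronic energy at ωB97M-V/def2-TZVP//B3LYP-D3(BJ)/def2-SVP in the gas phase. Half of the card's barriers lie under 10.2 kcal/mol, half over it; the middle eight tenths reach from 7.3 kcal/mol to 15.5 kcal/mol. Tried on its own members, each left out in turn, the median of the others misses the calculated barrier by 2.1 kcal/mol on the mean; 58% of these estimates lie within two kcal/mol. The other members' median gives this reaction 10.1 kcal/mol. This reaction's barrier from the calculation itself is 10.5 kcal/mol. Among the card's barriers this one lies inside the span that holds eight of ten. 0.4 kcal/mol too low: so the estimate came out, a miss smaller than the card's mean error of 2.1 kcal/mol. At the saddle point, N1-C2: between 1.83 Å and 1.88 Å in eight of ten of the card's reactions, 1.84 Å by the card's estimate, 1.83 Å in the calculation; O7-C2: between 1.50 Å and 1.60 Å in eight of ten of the card's reactions, 1.54 Å by the card's estimate, 1.56 Å in the calculation.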